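`Clc1ccc([N:8]=[N+:3]=[N-:1])cc1.C[C:9]#[CH:2]`

What sits on the reacting atoms? N8 of the azide carries a para-chlorophenyl ring, C9 of the alkyne carries a methyl group, and C2 at the other alkyne end carries a hydrogen. The step as drawn is `Clc1ccc([N:8]=[N+:3]=[N-:1])cc1.C[C:9]#[CH:2]>>C[c:9]1[n:1][n:3][n:8](-c2ccc(Cl)cc2)[cH:2]1`. The step drawn here, read from left to right, is a 1,3-dipolar cycloaddition of an azide to an alkyne. Two bonds form, N8-C2 and N1-C9. The product carries a five-membered ring with three nitrogens in a row.

What would one expect before seeing any number? The forecaster reasoned that neither the chlorophenyl group nor the methyl group would have a large effect. It expected the loss of the alkyne's pi system and the bending of the linear azide to cost energy before the new bonds repay it. The forecaster judged that this pair of partners should be unactivated. The forecaster thought that the methyl group would give a small push. The forecaster reasoned that two sigma bonds and the sextet of the new ring would replace the pi bonds given up. It expected a strongly downhill reaction.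

Any number needs its convention first: the setting, unless another is named: electronic energy, ωB97M-V/def2-TZVP//B3LYP-D3(BJ)/def2-SVP, the gas phase, with a barrier measured from the separated molecules. How high, then, is the saddle point? The calculation finds a barrier that comes to 20.9 kcal/mol above the separated molecules, in electronic energy at ωB97M-V/def2-TZVP//B3LYP-D3(BJ)/def2-SVP in the gas phase. On the height of that saddle point, the blind forecast of 26.0 kcal/mol for the barrier in electronic energy above the separated molecules at ωB97M-V/def2-TZVP//B3LYP-D3(BJ)/def2-SVP in the gas phase was 5.1 kcal/mol too high.

But which energy is meant, and what happens when the kind of energy changes? Zero-point energy comes in next, with a barrier that comes to 21.7 kcal/mol above the separated molecules, in electronic energy with zero-point energy at ωB97M-V/def2-TZVP//B3LYP-D3(BJ)/def2-SVP in the gas phase. The enthalpy of activation is the heat content of the saddle point minus that of the separated molecules, with zero-point and thermal terms included. For this quantity there stands a barrier that comes to 21.2 kcal/mol above the separated molecules, in enthalpy at ωB97M-V/def2-TZVP//B3LYP-D3(BJ)/def2-SVP in the gas phase. Free energy is the next question, and it brings a barrier that comes to 32.2 kcal/mol above the separated molecules, in free energy (harmonic, 1 atm) at ωB97M-V/def2-TZVP//B3LYP-D3(BJ)/def2-SVP in the gas phase. The low modes treated after Grimme give a barrier that comes to 33.1 kcal/mol above the separated molecules, in free energy (low modes after Grimme, 1 atm) at ωB97M-V/def2-TZVP//B3LYP-D3(BJ)/def2-SVP in the gas phase. The standard state is the last thing to vary, and the harmonic treatment then yields a barrier that comes to 30.3 kcal/mol above the separated molecules, in free energy (harmonic, 1 M) at ωB97M-V/def2-TZVP//B3LYP-D3(BJ)/def2-SVP in the gas phase. With the low modes after Grimme, there stands a barrier that comes to 31.2 kcal/mol above the separated molecules, in free energy (low modes after Grimme, 1 M) at ωB97M-V/def2-TZVP//B3LYP-D3(BJ)/def2-SVP in the gas phase.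

How much hangs on the level, with the geometries untouched? With the saddle point and the minima on both sides kept as optimised at B3LYP-D3(BJ)/def2-SVP, the barrier in electronic energy above the separated molecules in the gas phase comes to 15.1 kcal/mol at B3LYP-D3(BJ)/def2-SVP, 13.5 kcal/mol at B3LYP-D3(BJ)/6-31G(d), 19.0 kcal/mol at M06-2X/6-31G(d), 19.4 kcal/mol at ωB97X-D/def2-SVP and 20.9 kcal/mol at ωB97M-V/def2-TZVP. Set against the level of the geometries, from B3LYP-D3(BJ)/def2-SVP to B3LYP-D3(BJ)/6-31G(d)//B3LYP-D3(BJ)/def2-SVP the barrier, counted from the separated molecules, falls by 1.6 kcal/mol; both barriers are in electronic energy in the gas phase. In the same comparison, from B3LYP-D3(BJ)/def2-SVP to M06-2X/6-31G(d)//B3LYP-D3(BJ)/def2-SVP the barrier, counted from the separated molecules, rises by 3.9 kcal/mol; both barriers are in electronic energy in the gas phase. Likewise, from B3LYP-D3(BJ)/def2-SVP to ωB97X-D/def2-SVP//B3LYP-D3(BJ)/def2-SVP the barrier, counted from the separated molecules, rises by 4.3 kcal/mol; both barriers are in electronic energy in the gas phase.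

Where does the step lead? The blind forecast of -61.0 kcal/mol for the reaction energy in electronic energy between the separate, relaxed molecules of the two sides at ωB97M-V/def2-TZVP//B3LYP-D3(BJ)/def2-SVP in the gas phase was 9.8 kcal/mol too high. The two sides have a -70.8 kcal/mol reaction energy between the separate, relaxed molecules of the two sides, in electronic energy at ωB97M-V/def2-TZVP//B3LYP-D3(BJ)/def2-SVP in the gas phase. The step has a -67.3 kcal/mol reaction energy between the minima at the two ends of the path, in electronic energy at ωB97M-V/def2-TZVP//B3LYP-D3(BJ)/def2-SVP in the gas phase. It also has a -65.1 kcal/mol reaction energy between the minima at the two ends of the path, in electronic energy at B3LYP-D3(BJ)/def2-SVP in the gas phase.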